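`CS(=O)(=O)/[CH:7]=[CH:5]/C.CC(C)[C:10](=[O:3])[O:1][OH:4]>>CS(=O)(=O)[C@H:7]1[C@H:5](C)[O:4]1.CC(C)[C:10]([OH:3])=[O:1]`

`C/[CH:5]=[CH:7]/OC(F)(F)F.CC(C)[C:10](=[O:3])[O:1][OH:4]>>C[C@@H:5]1[C@@H:7](OC(F)(F)F)[O:4]1.CC(C)[C:10]([OH:3])=[O:1]`

Each of the two reactions drawn here, read from left to right, is an epoxidation of an alkene by a peracid (the Prilezhaev reaction).

In the methylsulfonyl member and the trifluoromethoxy member alike, the oxidant is the same peracid, `CC(C)[C:10](=[O:3])[O:1][OH:4]`, with an isopropyl group on its carbonyl carbon C10. C10 carries the carbonyl oxygen O3 and the peroxy oxygen O1; O1 is joined to O4, and O4 bears the hydrogen H4. Each alkene has a double bond between C5 and C7, and C5 carries a methyl group in both members. The bond changes are shared by the two reactions. O4 is transferred to the alkene: C5-O4 and C7-O4 form, and O4-O1 breaks. H4 passes from one oxygen to another: O4-H4 breaks and H4-O3 forms. C5-C7 drops to a single bond, C10-O3 drops to a single bond, and O1-C10 rises to a double bond.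

The one group that is changed stands directly on C7, one of the two carbons that receive O4. In the methylsulfonyl member, C7 is bonded to the sulfur of the methylsulfonyl group; in the trifluoromethoxy member, C7 is bonded to the oxygen of the trifluoromethoxy group. Each alkene ends as an epoxide, a three-membered ring of two carbons and one oxygen: `C[C@@H]1O[C@H]1S(C)(=O)=O` for the methylsulfonyl member and `C[C@H]1O[C@@H]1OC(F)(F)F` for the trifluoromethoxy member. The peracid ends in both as the carboxylic acid `CC(C)C(=O)O`.

A gap is called only where it is larger than 1.0 kcal/mol; one set of geometries, from B3LYP-D3(BJ)/def2-SVP, serves both levels; for either member a barrier is the height above the separated molecules; the numbers compared are electronic energies in the gas phase.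

At M06-2X/def2-TZVP one finds a barrier of 29.9 kcal/mol for the methylsulfonyl member and of 28.7 kcal/mol for the trifluoromethoxy member: the trifluoromethoxy member has the lower barrier, by 1.2 kcal/mol.

At ωB97M-V/def2-TZVP, the methylsulfonyl member has a barrier of 25.5 kcal/mol and the trifluoromethoxy member one of 24.5 kcal/mol: 1.0 kcal/mol apart, and so too close to call.

Going from M06-2X/def2-TZVP to ωB97M-V/def2-TZVP, the barrier of the methylsulfonyl member moves by -4.4 kcal/mol, that of the trifluoromethoxy member by -4.2 kcal/mol; taken as the trifluoromethoxy member's barrier less the methylsulfonyl member's, the gap is -1.2 kcal/mol at M06-2X/def2-TZVP and -1.0 kcal/mol at ωB97M-V/def2-TZVP, a move of 0.2 kcal/mol.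

For the 570 pairs counted in this class, which 412 reactions make up, 4.1 kcal/mol is the median size of a barrier's move and 0.2 kcal/mol that of a gap's; eight of ten gaps move by 0.5 kcal/mol or less; the order that is called at M06-2X/def2-TZVP, in 443 pairs, stands at ωB97M-V/def2-TZVP in 422, is turned round in none and is too close to call in 21; this pair is among those counted.

Where a further pair of the class comes in, carry the gap over from M06-2X/def2-TZVP to ωB97M-V/def2-TZVP unchanged and allow 0.5 kcal/mol, which covers eight cases of ten; a barrier by itself moves by 4.1 kcal/mol in the median, at least twice as far as a gap (0.2 kcal/mol); the 0.5 kcal/mol comes from the spread of the gaps' moves and says nothing of the error of either level.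

Worked on this pair: a move of 0.2 kcal/mol, within the allowance of 0.5 kcal/mol; the trifluoromethoxy member has the lower barrier at M06-2X/def2-TZVP; at ωB97M-V/def2-TZVP the two are too close to call.

How often such an estimate holds was counted on some computed cases of the class; for further cases it may hold less often.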